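Question: for the step `[CH2:2]=[CH:5][CH:9]=[CH2:4].C1CC[C:8](=[S:6])C1>>C1CC[C:8]2(C1)[CH2:2][CH:5]=[CH:9][CH2:4][S:6]2`, how high is the barrier, and how far does the number differ from level to level on one set of optimised structures?

The bonds to be made are C2-C8 and C4-S6. C2-C5, C9-C4 and C8-S6 each drop to a single bond, and C5-C9 rises to a double bond. The step drawn here, read from left to right, is a hetero-Diels-Alder reaction of a diene with a thiocarbonyl compound. C2 and C4 are the two methylene ends of the diene, C8 is the thiocarbonyl carbon and S6 is its sulfur. The new ring has six atoms, C8, C2, C5, C9, C4 and S6. C8 also stays in the five-membered carbon ring, so the product is a spiro compound.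

The saddle point and the minima on both sides were optimised at B3LYP-D3(BJ)/def2-SVP in gas phase, and every other level here is a single point on those structures. Three questions are open. How high is the saddle point above the separated molecules at the level of the optimisation? What part does the dispersion term play in that barrier? What do the other levels give?

Unless the sentence names something else, read every energy as electronic energy at B3LYP-D3(BJ)/def2-SVP in the gas phase and every barrier as measured from the separated molecules. On the optimised structures, the calculation gives a barrier of 10.2 kcal/mol in electronic energy above the separated molecules at B3LYP-D3(BJ)/def2-SVP in the gas phase. For the step as a whole it has a reaction energy that comes to -37.0 kcal/mol in electronic energy between the separate, relaxed molecules of the two sides at B3LYP-D3(BJ)/def2-SVP in the gas phase.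

Now the dispersion term is left out and the basis set stays as it was. On those geometries the calculation now shows a barrier of 20.6 kcal/mol in electronic energy above the separated molecules at B3LYP/def2-SVP//B3LYP-D3(BJ)/def2-SVP in the gas phase. Its counterpart for the whole step is a reaction energy that comes to -26.9 kcal/mol in electronic energy between the separate, relaxed molecules of the two sides at B3LYP/def2-SVP//B3LYP-D3(BJ)/def2-SVP in the gas phase. At B3LYP-D3(BJ)/def2-SVP, in electronic energy, the D3(BJ) dispersion term lowers the barrier, counted from the separated molecules, by 10.4 kcal/mol.

The remaining level, PBE0-D3(BJ)/def2-TZVP, has another functional and another basis set. On the same geometries the calculation yields a barrier of 11.4 kcal/mol in electronic energy above the separated molecules at PBE0-D3(BJ)/def2-TZVP//B3LYP-D3(BJ)/def2-SVP in the gas phase. For the whole step the calculation arrives at a reaction energy that comes to -41.5 kcal/mol in electronic energy between the separate, relaxed molecules of the two sides at PBE0-D3(BJ)/def2-TZVP//B3LYP-D3(BJ)/def2-SVP in the gas phase. How far does this barrier lie from the one at the level of the optimisation? In electronic energy in the gas phase, the change from B3LYP-D3(BJ)/def2-SVP to PBE0-D3(BJ)/def2-TZVP//B3LYP-D3(BJ)/def2-SVP raises the barrier, counted from the separated molecules, by 1.2 kcal/mol.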